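A: Start with what is drawn. The reactant `Br[C:8]([CH2:2][O:6][CH:7]=[CH2:1])=[CH2:3]` is an allyl vinyl ether. O6 links the vinyl carbon C7 to the methylene C2. C7 is double-bonded to the terminal methylene C1. C2 sits on C8, and C8 carries the bromine and a double bond to the terminal methylene C3.

B: And the product `Br[C:8](=[CH2:2])[CH2:3][CH2:1][CH:7]=[O:6]`?

A: There C7 and O6 make an aldehyde, and the bromine still sits on C8. One bond forms, C1-C3. One bond breaks, O6-C2. C7-O6 rises to a double bond, and so does C2-C8. C1-C7 drops to a single bond, and C8-C3 drops to a single bond as well.

B: So the reacting atoms are C1, C7, O6, C2, C8 and C3. What shape do they take at the saddle point?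

A: A ring of six atoms, in a chair.

B: Then the open question is how high that saddle point lies. And high in which kind of energy? One saddle point can carry several numbers.

A: A convention is needed before any number: what follows is electronic energy at ωB97M-V/def2-TZVP on geometries from B3LYP-D3(BJ)/def2-SVP in the gas phase wherever nothing else is named, with each barrier counted from the reactant at its lowest located minimum.

B: Begin with the bare value.

A: The calculation finds a barrier in electronic energy above the reactant at its lowest located minimum at ωB97M-V/def2-TZVP//B3LYP-D3(BJ)/def2-SVP in the gas phase that comes to 32.9 kcal/mol.

B: What does the zero-point energy do to it?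

A: As for that correction, going from electronic energy to electronic energy with zero-point energy at B3LYP-D3(BJ)/def2-SVP in the gas phase lowers the barrier, counted from the reactant at its lowest located minimum, by 1.3 kcal/mol. With it included, the step has a barrier in electronic energy with zero-point energy above the reactant at its lowest located minimum at ωB97M-V/def2-TZVP//B3LYP-D3(BJ)/def2-SVP in the gas phase that comes to 31.6 kcal/mol.

B: And with the thermal terms added?

A: The computed result is a barrier in enthalpy above the reactant at its lowest located minimum at ωB97M-V/def2-TZVP//B3LYP-D3(BJ)/def2-SVP in the gas phase that comes to 31.1 kcal/mol. Seen as a shift, going from electronic energy to enthalpy at B3LYP-D3(BJ)/def2-SVP in the gas phase lowers the barrier, counted from the reactant at its lowest located minimum, by 1.8 kcal/mol.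

B: Before the next kind, say what it is.

A: The free energy of activation is the difference in free energy between the transition state and the reactant, the quantity that enters the rate constant in transition state theory.

B: How does the step look in that kind, with every vibration taken as harmonic?

A: On that count, going from electronic energy to free energy (harmonic, 1 atm) at B3LYP-D3(BJ)/def2-SVP in the gas phase moves the barrier, counted from the reactant at its lowest located minimum, by 0.2 kcal/mol, which counts as about the same. The step then shows a barrier in free energy (harmonic, 1 atm) above the reactant at its lowest located minimum at ωB97M-V/def2-TZVP//B3LYP-D3(BJ)/def2-SVP in the gas phase that comes to 32.6 kcal/mol.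

B: One molecule goes in and one comes out. What does the change of standard state give?

A: The optimised structures yield a barrier in free energy (harmonic, 1 M) above the reactant at its lowest located minimum at ωB97M-V/def2-TZVP//B3LYP-D3(BJ)/def2-SVP in the gas phase that comes to 32.6 kcal/mol.

B: The low modes remain. What comes of treating them after Grimme?

A: For this treatment, going from electronic energy to free energy (low modes after Grimme, 1 atm) at B3LYP-D3(BJ)/def2-SVP in the gas phase moves the barrier, counted from the reactant at its lowest located minimum, by 0.5 kcal/mol, which counts as about the same. The saddle point then stands at a barrier in free energy (low modes after Grimme, 1 atm) above the reactant at its lowest located minimum at ωB97M-V/def2-TZVP//B3LYP-D3(BJ)/def2-SVP in the gas phase that comes to 32.3 kcal/mol.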